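Two reactions to keep side by side. The 4-pyridyl member: `FC(F)(F)[C:9]1=[C:1](C(F)(F)F)[C@:3]2(c3ccncc3)O[C@H:6]1[CH:4]=[CH:2]2>>FC(F)(F)[c:9]1[c:1](C(F)(F)F)[c:3](-c2ccncc2)o[cH:6]1.[CH:2]#[CH:4]`. The difluoromethyl member: `FC(F)[C@@:3]12O[C@@H:6]([CH:4]=[CH:2]1)[C:9](C(F)(F)F)=[C:1]2C(F)(F)F>>FC(F)[c:3]1o[cH:6][c:9](C(F)(F)F)[c:1]1C(F)(F)F.[CH:2]#[CH:4]`. One class holds both reactions shown: taken from left to right as drawn, either one is a retro-Diels-Alder loss of an alkyne from a 7-oxanorbornadiene to a furan.

The single change between the two structures is the group on C3: a pyridine ring, bound through the carbon opposite its nitrogen, in the 4-pyridyl member, and a difluoromethyl group in the difluoromethyl member. Left-hand side, in both: one bicyclic molecule. The bridgehead carbons C3 and C6 are joined by a bridging oxygen and by two two-carbon bridges. One bridge is C1-C9, a double bond with a trifluoromethyl group on each carbon; the other is C4-C2, also a double bond. Right-hand side, in both: two molecules, a furan whose ring is the oxygen, C3, C1, C9 and C6, and acetylene, made of C2 and C4.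

C3-C2 and C6-C4 are gone, and no pair of atoms is newly joined. With the furan drawn in alternating bonds, C3-C1 rises to a double bond and C9-C6 rises to a double bond. C1-C9 drops to a single bond. C4-C2 rises to a triple bond.

On the left, the changed group sits directly on C3, one of the two bridgehead atoms that lose a bond. On the right, it sits on the same atom, now a furan carbon next to the ring oxygen.

Both reaction energies are defined alike: the difference between the separate, relaxed molecules of the two sides, with the left-hand side subtracted; only the level changes; the reaction energies stay electronic and in the gas phase; the same structures, those optimised at B3LYP-D3(BJ)/def2-SVP, are used at both levels; reaction energies are ranked with their signs, the more negative being the lower, and not ranked at 1.0 kcal/mol or less apart.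

The 4-pyridyl member's reaction energy at B3LYP-D3(BJ)/def2-SVP amounts to 12.4 kcal/mol, the difluoromethyl member's to 18.1 kcal/mol, so that the 4-pyridyl member lies 5.7 kcal/mol lower.

The reaction energies at ωB97M-V/def2-TZVP are 14.9 kcal/mol (the 4-pyridyl member) and 18.9 kcal/mol (the difluoromethyl member), so that the 4-pyridyl member lies 4.0 kcal/mol lower.

The difference, the difluoromethyl member's reaction energy less the 4-pyridyl member's, is itself a reaction energy: that of a formal exchange, the difluoromethyl member's reaction run forwards and the 4-pyridyl member's run backwards.

As the level changes, the 4-pyridyl member's reaction energy shifts by +2.5 kcal/mol, the difluoromethyl member's by +0.8 kcal/mol; the difference reads +5.7 kcal/mol at B3LYP-D3(BJ)/def2-SVP and +4.0 kcal/mol at ωB97M-V/def2-TZVP and so changes by 1.7 kcal/mol.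

In this class, where 202 pairs of 157 reactions are counted, one reaction energy shifts by 1.8 kcal/mol and a pair's difference by 0.4 kcal/mol (median sizes); in eight pairs out of ten the difference changes by 1.2 kcal/mol at most; of 108 pairs with a lower member at B3LYP-D3(BJ)/def2-SVP, that member is still the lower at ωB97M-V/def2-TZVP in 98, the other one in none, and the call is too close in 10; this pair is part of that count.

For one more pair from the class, take the difference as it stands at B3LYP-D3(BJ)/def2-SVP and use that value at ωB97M-V/def2-TZVP: eight pairs out of ten stay within 1.2 kcal/mol; the lower member stays the lower in 98 of 108 pairs that can be ranked; for a single reaction energy the median shift is 1.8 kcal/mol, two times the difference's 0.4 kcal/mol or more; what is measured is the change of level, not the error of either level.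

Held against that rule, this pair's difference changes by 1.7 kcal/mol, outside the rule's 1.2 kcal/mol; the 4-pyridyl member stays the lower member, at B3LYP-D3(BJ)/def2-SVP and at ωB97M-V/def2-TZVP.

How often such an estimate holds was counted on some computed cases of the class; for further cases it may hold less often.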